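In `C[CH:3]1[CH2:2][C:5](=O)C(=O)N[CH2:7]1>>C[CH:3]=[CH2:2].O=C1N[CH2:7][C:5]1=O`, C3 bears a methyl group and one hydrogen, C2 and C7 are methylene carbons, and C5 is a ketone carbon with no hydrogen. In this step a carbon-carbon bond forms, two carbon-carbon bonds break and a carbon-carbon single bond becomes a double bond; the steps of its class, steps that start from one molecule, taken from two public data sets and computed anew, all share this pattern of bonds between the same elements. The class takes in which changing bonds share an atom and leaves out all else in a structure; in size the members go up to 10 non-hydrogen atoms.

What is the starting molecule? `C[CH:3]1[CH2:7]NC(=O)[C:5](=O)[CH2:2]1` is a single six-membered ring of five carbons and one nitrogen. Going round it, C3 is bonded to C2, C2 to C5, C5 to the amide carbonyl carbon, that carbon to the amide nitrogen, the nitrogen to C7, and C7 to C3.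

Which bonds change? Two ring bonds are involved: C3-C7 breaks and C2-C5 breaks. C7-C5 forms, and C3-C2 rises to a double bond. At the saddle point the reacting atoms C2, C3, C5 and C7 form a ring of four atoms.

What does the step make? It makes two molecules. One is propene, `[CH2:2]=[CH:3]C`, in which C2 is a methylene end and C3 bears the methyl group and one hydrogen. The other is `O=[C:5]1[CH2:7]NC1=O`, a four-membered ring of C5, C7, the amide nitrogen and the amide carbonyl carbon, in which C5 now bears C7 where it bore C2, and C7 now bears C5 where it bore C3.

Both barriers count from the minimum at the reactant end of the path, at B3LYP-D3(BJ)/def2-SVP, with geometries and harmonic frequencies of that level, as an ideal gas at 298.15 K and 1 atm; in this class one molecule passes through the saddle point. To reach a free energy of activation the electronic barrier is corrected for zero-point energy, for thermal enthalpy and, through minus the temperature times its change, for entropy. This step's barrier: 91.3 kcal/mol in electronic energy, 86.6 kcal/mol in free energy; the correction is -4.7 kcal/mol. A lone molecule gives up neither its translation nor much of its rotation on the way up, so the entropy term stays small: -0.9 kcal/mol. The class is counted over 406 steps: their median correction is -2.1 kcal/mol, and four in five of them fall between -3.5 kcal/mol and -1.0 kcal/mol; the step told here lies under that range. For a further step of the class: its electronic barrier less 2.1 kcal/mol, margin 1.4 kcal/mol: enough in at least four of five counted steps. For this step the median correction gives 89.2 kcal/mol, the computed barrier 86.6 kcal/mol: a gap of 2.6 kcal/mol, outside the margin.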